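The groups at the reacting atoms can be read directly from the drawn reaction, `[CH2:1]=[N+:8]=[N-:5].CC(=O)O[CH:3]=[C:9](C)C>>CC(=O)O[C@H:3]1[CH2:1][N:8]=[N:5][C:9]1(C)C`. In the diazo compound, C1 is a methylene end with two hydrogens and no other substituent. It is bonded to the central nitrogen N8, which bears the formal positive charge, and N8 is bonded to the terminal nitrogen N5, which bears the formal negative charge. In the alkene, the double bond joins C3 and C9, and these two carbons are substituted differently. C3 carries one hydrogen and the oxygen of an acetoxy group, and the carbonyl carbon of that group stands next to this oxygen. C9 carries two methyl groups and no hydrogen.

As drawn, from left to right, this step is a 1,3-dipolar cycloaddition of a diazo compound to an alkene.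

Two bonds form in this step: C1-C3 joins the methylene carbon of the diazo compound to the carbon that bears the acetoxy group, and N5-C9 joins the terminal nitrogen to the carbon that bears the two methyl groups. C1-N8 drops to a single bond, and C3-C9 drops to a single bond. At the saddle point the reacting atoms form a ring of five atoms: C1, C3, C9, N5 and N8. The drawn product contains a five-membered ring that runs from C3 through C1, N8, N5 and C9 back to C3. In that ring, N8 and N5 are doubly bonded as drawn, and neither carries a formal charge. C1 is now a ring methylene group between C3 and N8. C3 still bears its hydrogen and its acetoxy group, and it is drawn as a stereocentre with a defined configuration. C9 still bears its two methyl groups and is now bonded to N5. C3 and C9 are neighbours in the ring, so the acetoxy group and the two methyl groups stand on adjacent ring atoms. The acetoxy group itself is drawn unchanged on both sides of the arrow.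

Energies are electronic, at B3LYP-D3(BJ)/def2-SVP in the gas phase, counted from the complex of the two partners; how far a bond has come means the share made of its change in Wiberg bond order between the path's two ends. 21.6 kcal/mol up to the saddle point, -26.0 kcal/mol from end to end of the path. The saddle point in numbers: C1-C3 2.23 Å (bond order 0.35) and N5-C9 2.29 Å (bond order 0.28). The 657 steps of its class, computed alike, have a median of 34% for how far the two forming bonds have come at the saddle point, and eight of ten lie between 27% and 39%; here it is 33% on the mean: this step lies inside that span. These steps split at their median reaction energy, -23.3 kcal/mol: the more downhill half has its saddle points at a median of 32%, the other half at 37%: in this class the bonds have come less far at the saddle points of the more downhill steps; this step is of the more downhill half. Three classes computed alike, in the order of their median reaction energies, each with that median and with the median of how far the bonds have come at its saddle points: 223 steps of the kind a 1,3-dipolar cycloaddition of a nitrone to an alkyne: -43.3 kcal/mol, 31%; this step's own class, 657 steps: -23.3 kcal/mol, 34%; 508 steps of the kind a [1,5]-sigmatropic hydrogen shift: -3.4 kcal/mol, 49%. On a next step of this step's class allow for 7 points to either side of the class's median: eight of ten or more of its steps lie within that; less far the more downhill that next step is. For steps of this kind the more reliable ωB97M-V/def2-TZVP puts the reaction energy about 8 kcal/mol lower than B3LYP-D3(BJ)/def2-SVP does, which would make it about -34 kcal/mol for this step. At ωB97M-V/def2-TZVP the median reaction energy for this step's class would be about -31 kcal/mol in place of -23.3 kcal/mol.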